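Student: When these two molecules join into a ring, how does the path run from start to finish, and where on it does the top sit?

Let us begin at the reactant end, where the two molecules lie side by side and every bond is still as drawn. One is `CC(=O)[N-:4][N+:6](C)=[CH2:3]`, the other is `CCC[CH:5]=[CH2:9]`. In the first, C3 is a methylene end, drawn with a double bond to N6, which bears a methyl group and a formal positive charge. N6 is bonded to N4, which carries the formal negative charge and the acetyl group. In the second molecule, C9 is the methylene end of a double bond and C5 is the carbon that bears the propyl chain.

The product is `CCC[C@H:5]1[N:4](C(C)=O)[N:6](C)[CH2:3][CH2:9]1`. Reading it against the starting structures tells us what must happen. C3-C9 forms. N4-C5 forms. C3-N6 drops to a single bond, and C9-C5 drops to a single bond. The atoms C3, N6, N4, C5 and C9 then make up a saturated ring of five members. The shape of the transition state in the calculation is endo.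

That leaves several questions. How long are the two new bonds at points along the way? Where on the path is the transition state? How high is the barrier? Do the bonds change in one go or in separate phases?

Two conventions are needed for the walk along the path. For the bonds, charges are IAO charges and bond orders are Wiberg bond orders in the IAO basis. For the energies, what follows is electronic energy at B3LYP-D3(BJ)/def2-SVP in the gas phase wherever nothing else is named, with each barrier counted from the complex of the two partners.

Now look at the two gaps that have to close, the one between the two methylene carbons and the one between the acylated nitrogen and the substituted alkene carbon. In the computed path, 25% into the stretch of the path in which the bonds change, the electronic energy at B3LYP-D3(BJ)/def2-SVP in the gas phase stands at 7.8 kcal/mol above the complex of the two partners; C3-C9 is 2.54 Å long (bond order 0.14), N4-C5 is 2.51 Å long (0.12).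

Where is the top? According to the calculation, the transition state lies at 43% of the stretch of the path in which the bonds change, and judged by how far the bond changes have come, the transition state is early. The climb to that point is a barrier in electronic energy above the complex of the two partners at B3LYP-D3(BJ)/def2-SVP in the gas phase that comes to 10.2 kcal/mol. An energy evaluated on the same geometries yields a barrier in electronic energy above the complex of the two partners at ωB97M-V/def2-TZVP//B3LYP-D3(BJ)/def2-SVP in the gas phase that comes to 14.0 kcal/mol.

As for the way the changes are spread over the path, along the path the bonds change in one stage. For each new bond we can also ask where its own midpoint lies: C3-C9 is half changed at 51% of the stretch of the path in which the bonds change, and N4-C5 is half changed at 62% of that stretch.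

Finally, move on toward the product end and look at the same two contacts and the energy once again. There, 75% into the stretch of the path in which the bonds change, the electronic energy at B3LYP-D3(BJ)/def2-SVP in the gas phase stands at 7.5 kcal/mol below the complex of the two partners; C3-C9 is 1.66 Å long (bond order 0.89), N4-C5 is 2.02 Å long (0.63).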